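`Fc1ccc([NH2+:8][BH3-:6])cc1.C1CC1[CH:2]=[O:1]`

Start with the drawing. The left partner is an amine borane: N8 carries a benzene ring with a fluorine para to it, two hydrogens, one of them H8, and the boron B6. B6 carries three hydrogens, one of them H6. As drawn, N8 bears a plus charge and B6 a minus charge. The other partner is an aldehyde with a three-membered carbon ring. That ring stands on C2, which also holds one hydrogen and is double bonded to O1. The whole step reads `Fc1ccc([NH2+:8][BH3-:6])cc1.C1CC1[CH:2]=[O:1]>>Fc1ccc([NH:8][BH2:6])cc1.C1CC1[CH2:2][OH:1]`.

As drawn, from left to right, this step is a transfer of two hydrogens from an amine borane to a carbonyl group.

Two bonds break, H8-N8 and B6-H6, and two form, H8-O1 and H6-C2. N8 and B6 are bonded to each other, so the two hydrogens leave neighbouring atoms. C2 and O1 are bonded to each other as well, so the same two hydrogens land on neighbouring atoms. On the right of the arrow, O1 holds the former H8 and C2 holds the former H6, and C2-O1 drops to a single bond. The aldehyde has become a primary alcohol with the three-membered ring still in place, and the amine side has lost both charges: N8 keeps one hydrogen and B6 keeps two. No bond to the fluorine and no bond in either ring changes as drawn.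

Two things I want from the calculation: where the energy top sits on the path, and how high it is. What follows is electronic energy at B3LYP-D3(BJ)/def2-SVP in the gas phase, with each barrier counted from the complex of the two partners, wherever nothing else is named. By bond order is meant the Wiberg bond order in the IAO basis, by charge the IAO charge.

Look at H8 and H6 and the atoms on either side of them: at 3% of the stretch of the path in which the bonds change, the electronic energy at B3LYP-D3(BJ)/def2-SVP in the gas phase is 7.7 kcal/mol above the complex of the two partners, with H8-O1 at 1.66 Å (bond order 0.10), H6-C2 at 2.01 Å (0.07), H8-N8 at 1.04 Å (0.79), B6-H6 at 1.23 Å (0.90).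

Where does the transition state lie? The transition state lies at 33% of the stretch of the path in which the bonds change.

How high is that top? The climb comes out as a 14.3 kcal/mol barrier above the complex of the two partners, in electronic energy at B3LYP-D3(BJ)/def2-SVP in the gas phase. A second method gives an 18.2 kcal/mol barrier above the complex of the two partners, in electronic energy at ωB97M-V/def2-TZVP//B3LYP-D3(BJ)/def2-SVP in the gas phase.

How far have the four bonds come at that top? Early or late is judged here by the bond orders: on average the four forming and breaking bonds have come 38% of their way at the transition state (early under 40%, late over 60%), which makes it early; the place on the way, in per cent of the stretch, is a second measure. The path runs in one stage.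

Now look at O1 and C2, which receive H8 and H6: at 98% of the stretch of the path in which the bonds change, the electronic energy at B3LYP-D3(BJ)/def2-SVP in the gas phase is 7.3 kcal/mol below the complex of the two partners, with H8-O1 at 0.97 Å (bond order 0.82), H6-C2 at 1.11 Å (0.90), H8-N8 at 2.02 Å (0.05), B6-H6 at 2.09 Å (0.04).

The path goes on beyond the point at 98% of that stretch: the energy there is still 6.3 kcal/mol above the minimum at the product end of the path. The calculation gives a reaction energy that comes to -13.6 kcal/mol between the minima at the two ends of the path, in electronic energy at B3LYP-D3(BJ)/def2-SVP in the gas phase.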